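The reactant `CC[C@@:8](COC)([C:7](=[O:5])[O-:4])[N+:2](=O)[O-:3]` has four different groups on the stereocentre C8: an ethyl group, a methoxymethyl group, a nitro group attached through N2, and a carboxylate group attached through C7. C8 bears no hydrogen. In the carboxylate group, C7 carries O5, drawn with a double bond, and O4, drawn with a single bond and a negative charge. In the nitro group, N2 carries a positive charge, a doubly bonded oxygen and O3, drawn with a single bond and a negative charge. The ether oxygen of the methoxymethyl group stands one carbon away from C8. Drawn in full, the reaction is `CC[C@@:8](COC)([C:7](=[O:5])[O-:4])[N+:2](=O)[O-:3]>>CC[C:8](COC)=[N+:2]([O-])[O-:3].[C:7](=[O:5])=[O:4]`. The step drawn here, read from left to right, is a loss of carbon dioxide from a nitroacetate anion. Two products stand on the right: `CC[C:8](COC)=[N+:2]([O-])[O-:3]`, in which C8 is doubly bonded to N2, and `[O:5]=[C:7]=[O:4]`, in which C7 holds O4 and O5 by double bonds. On that side C8 has three neighbours and is no stereocentre. The second product is neutral, and the net negative charge of the reactant stands on the first. Read from the drawing, C7-C8 breaks, O4-C7 rises to a double bond, C8-N2 rises to a double bond, and the double bond from N2 to the unlabelled nitro oxygen drops to a single bond. No bond is drawn to form.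

For the progress of these bonds, bond orders are Wiberg bond orders in the IAO basis. The energies need their convention too: unless the sentence names something else, read every energy as electronic energy at B3LYP-D3(BJ)/ma-def2-SVP (with p functions on hydrogen) in a conductor-like polarizable continuum model of water and every barrier as measured from the minimum at the reactant end of the path; the geometries were optimised in that medium too. On the climb, the bond to look at is C7-C8. 23% of the way along the stretch of the path in which the bonds change, the electronic energy at B3LYP-D3(BJ)/ma-def2-SVP (with p functions on hydrogen) in a conductor-like polarizable continuum model of water lies 5.4 kcal/mol above the minimum at the reactant end of the path; C7-C8 measures 1.81 Å (bond order 0.68). How far along the path does C7-C8 reach half of its change? C7-C8 reaches half of its change at 48% of the stretch of the path in which the bonds change. Where does the transition state lie? The transition state is reached at 69% of that stretch. How far has C7-C8 gone in its change of bond order at that point? At the transition state the breaking bond stands at 76% of its change in bond order; under 40% counts as early and over 60% as late, so it is late; the per cent of the stretch measures something else, the place on the way. How high is the barrier? The calculation gives a barrier of 13.2 kcal/mol at B3LYP-D3(BJ)/ma-def2-SVP (with p functions on hydrogen) in a conductor-like polarizable continuum model of water, in electronic energy, above the minimum at the reactant end of the path. Beside it stands a barrier of 17.8 kcal/mol at ωB97M-V/def2-TZVP//B3LYP-D3(BJ)/ma-def2-SVP (with p functions on hydrogen) in a conductor-like polarizable continuum model of water, in electronic energy, above the minimum at the reactant end of the path. The path has a single stage.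

On the descent, the atoms to look at remain C7 and C8. 95% of the way along the stretch of the path in which the bonds change, the electronic energy at B3LYP-D3(BJ)/ma-def2-SVP (with p functions on hydrogen) in a conductor-like polarizable continuum model of water lies 11.4 kcal/mol above the minimum at the reactant end of the path; C7-C8 measures 2.59 Å (bond order 0.06). The path goes on beyond the point at 95% of that stretch: the energy there is still 3.9 kcal/mol above the minimum at the product end of the path. The calculation assigns the step a 7.5 kcal/mol reaction energy at B3LYP-D3(BJ)/ma-def2-SVP (with p functions on hydrogen) in a conductor-like polarizable continuum model of water, in electronic energy, between the minima at the two ends of the path.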